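`CC(C)[C:4](=[O:5])[CH2:8][SiH:3](C)C`

Start with what sits where in the drawing. The carbonyl carbon C4 carries an isopropyl group and a double bond to O5, and its remaining neighbour is the methylene carbon C8. C8 carries the silicon Si3, and Si3 has two methyl groups and one hydrogen on it. The whole step as drawn, labels included: `CC(C)[C:4](=[O:5])[CH2:8][SiH:3](C)C>>CC(C)[C:4]([O:5][SiH:3](C)C)=[CH2:8]`. So the left side is a ketone with a dimethylsilyl group on the carbon next to the carbonyl, and the right side is a silyl enol ether of the same ketone.

As drawn, from left to right, this step is a 1,3-shift of a silyl group from carbon to oxygen.

Note to self: do the bookkeeping atom by atom, because the drawing holds everything needed here. Four labelled atoms take part: Si3, O5, C4 and C8. Si3-O5 forms. Si3-C8 breaks. C8-C4 rises to a double bond. C4-O5 drops to a single bond. That is the complete list of bonds that change, and the same atoms stand on both sides, with one molecule going to one molecule and no partner coming in or leaving.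

Now each reacting atom, left side against right side. Si3 keeps its two methyl groups and its hydrogen, and its fourth neighbour changes from C8 to O5, so the dimethylsilyl group travels as a unit. O5 has one neighbour on the left, C4, and two on the right, C4 and Si3. It starts as a carbonyl oxygen and ends as an ether-type oxygen between carbon and silicon. C8 keeps its two hydrogens throughout: on the left it is a methylene between C4 and Si3, and on the right it is the terminal methylene of the new carbon-carbon double bond. C4 has the same three neighbours on both sides, namely O5, C8 and the isopropyl carbon; what changes at C4 is which neighbour holds the double bond. The isopropyl group stands next to the reacting atoms on both sides, and none of its bonds is on the list.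

At B3LYP-D3(BJ)/def2-SVP in the gas phase: electronic energies, counted from the minimum at the reactant end of the path; a bond's progress is the share made of its change in Wiberg bond order between the path's two ends. The step has a barrier of 33.4 kcal/mol and a reaction energy of -8.2 kcal/mol. The saddle point in numbers: Si3-O5 1.97 Å (bond order 0.42) and Si3-C8 2.27 Å (bond order 0.38). At the saddle point the two forming and breaking bonds have come 54% of their way on the mean; its class, 136 steps computed alike, has a median of 54%, with eight of ten from 52% to 55%: this step lies at that median. These steps split at their median reaction energy, -7.9 kcal/mol: the more downhill half has its saddle points at a median of 53%, the other half at 54%: within a point of each other: in this class the two halves do not part; this step is of the more downhill half. Beside two other classes computed alike, from the most downhill on, each with its median reaction energy and the median of how far the bonds have come at its saddle points: 104 steps of the kind a 1,5-electrocyclisation of an N-vinyl nitrile imine: -39.9 kcal/mol, 26%; 1,479 steps of the kind a 1,3-dipolar cycloaddition of a nitrile oxide to an alkene: -34.6 kcal/mol, 26%; this step's own class, 136 steps: -7.9 kcal/mol, 54%. Within 2 points of the median of this step's class: there lie eight of ten or more of its steps, and so much a next step of the class has to allow for. At the more reliable ωB97M-V/def2-TZVP the median reaction energy for the 1,5-electrocyclisation of an N-vinyl nitrile imine would be about -51 kcal/mol in place of -39.9 kcal/mol. At ωB97M-V/def2-TZVP the median reaction energy for the 1,3-dipolar cycloaddition of a nitrile oxide to an alkene would be about -45 kcal/mol in place of -34.6 kcal/mol.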